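`[Rh+2:5]<-1<-2<-3<-4(<-[c]5([c]4([c]3([c-]1([c]25C)C)C)C)C)(<-[n:3]1c(-c2nn3CCN(Cc3[cH:4]2)C(c2ccccc2)=O)c(C)ccc1)[O:1]C(=[O:6])C(C)(C)C`

The organic partner is a pyridine, methylated beside its link to a pyrazole, and it is held on Rh5 through the pyridine nitrogen N3. The pyrazole shares an edge with a second ring of six atoms, the nitrogen outside the pyrazole carries a benzoyl group, and C4 is the pyrazole carbon that bears H4. You ask: how high is the climb for cutting C4-H4 on this partner? Here is the step: `[Rh+2:5]<-1<-2<-3<-4(<-[c]5([c]4([c]3([c-]1([c]25C)C)C)C)C)(<-[n:3]1c(-c2nn3CCN(Cc3[cH:4]2)C(c2ccccc2)=O)c(C)ccc1)[O:1]C(=[O:6])C(C)(C)C>>[Rh+2:5]<-1<-2<-3<-4<-5(<-[c]6([c]5(C)[c]2(C)[c-]3(C)[c]64C)C)([c:4]2c(nn3c2CN(CC3)C(c2ccccc2)=O)-c2c(ccc[n:3]12)C)<-[O:1]=C([OH:6])C(C)(C)C`. The step is a carbon-hydrogen cleavage at rhodium in which a bound carboxylate takes the hydrogen. In the drawing Rh5-C4 and H4-O6 form while C4-H4 breaks. OrbMol v2 (a neural network potential) provided both geometries and energies. At the start Rh5 bears pentamethylcyclopentadienyl and pivalate. Of the pivalate, O1 sits on the metal and O6 stands free, facing H4. It is not drawn, but at the start C4 is in contact with Rh5. The complex holds one positive charge in all, and no counterion was included. Opening the carboxylate chelate comes before this step and is not in the barrier.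

The forecaster had the drawing, the kind of step and a note on the starting form, and no number. It reasoned that with C4 already touching Rh5, much of the cost of bringing the carbon-hydrogen bond to the metal was already paid, leaving mostly the transfer of H4 to O6. It judged the pivalate a fairly strong internal base, took C4 as the electron-rich position of the pyrazole, and thought the positive charge made H4 more acidic. Against that it weighed the methyl beside the biaryl link, which resisted the flattening the new metallacycle needed, and the ring of methyl-bearing carbons, which crowded the cyclic arrangement of Rh5, C4, H4, O6, the carboxyl carbon and O1. It also reckoned that the pre-organised start lost some stabilisation, and it ruled out a nearly barrierless step. It settled on a modest barrier, with the metal-carbon bond almost formed at the transition state and the hydrogen roughly midway to O6.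

Now the calculation. OrbMol v2 aims to copy ωB97M-V/def2-TZVPD, and a small network trained at that level on similar steps corrected its electronic energies. Zero-point energy is not part of the electronic energies, while a hydrogen moves in this step. The measure is gas-phase electronic energy, from the first minimum. The step takes a climb of 10.7 kcal/mol to the saddle point. The barrier is that of a single starting conformer. The guess of 12.0 kcal/mol for the barrier turned out 1.3 kcal/mol too high. The end minus the start comes to 0.7 kcal/mol, and the two count as level. In the end structure, Rh5, N3 and C4 belong to one five-membered ring, and the pivalic acid stays on the metal through O1.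

Rh5-C4 goes from 2.47 Å in the first minimum to 2.19 Å in the transition state and to 2.03 Å in the second minimum. For Rh5-C4 at the saddle the guess, 2.19 Å, equals what was computed. In the first minimum C4-H4 is 1.08 Å, at the transition state 1.33 Å. For C4-H4 in the transition state the guess came to 1.36 Å, 0.03 Å too long. H4-O6 goes from 1.29 Å at the saddle to 0.99 Å in the second minimum. The angle C4-H4-O6 is 174° at the saddle point. On the pivalate side, Rh5-O1 passes from 2.06 Å through 2.09 Å in the transition structure to 2.17 Å. The angle O1-Rh5-C4 is 97° in the transition state. The angle N3-Rh5-C4 goes from 77° at the saddle point to 78° in the second minimum. The earlier and later steps of the cycle were not computed.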